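Notes for later. From the drawing: `C1(CCC2[C@@]([C@H](O)C[C@@](C)(O)[CH:2]=[CH2:9])([C@H](C[C@H](C=2[C@]1(COC(C)=O)C)OC(C)=O)C)C)=O.[C:8](#[N+:3][O-:4])C1CCCCC1>>C1[C@H](C2[C@@](C(CCC=2[C@]([C@H](O)C[C@@](C)(O)[C@H:2]2[CH2:9][C:8](=[N:3][O:4]2)C2CCCCC2)(C)[C@H]1C)=O)(C)COC(C)=O)OC(C)=O`. The substrate carries a terminal vinyl group, C2 and C9, on a carbon that also bears a methyl and a hydroxyl. The rest of it is a large ring system with a ketone, two acetate groups and a second hydroxyl. The other reactant has C8, N3 and O4 in a line, with a cyclohexyl ring on C8. Two bonds form, C9-C8 and C2-O4. C9-C2 drops to a single bond. C8 and N3 are triple-bonded in the reactant and double-bonded in the product, and the product carries a new five-membered ring.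

In kind, the step is a cycloaddition of a nitrile oxide to a terminal alkene.

The forecaster was shown the structures, the changing bonds, the method and the questions, and no number. It pictured both new bonds forming in one step. The forecaster expected the C9-C8 distance to be the shorter of the two at the saddle point. The forecaster reasoned that the terminal carbon C9 would bond more readily than C2 next to its quaternary carbinol centre. It thought the oxygen end would interact more weakly at first. Both effects should leave C2-O4 the longer contact.

For the barrier the forecaster took simple nitrile oxides and unactivated terminal alkenes as its model. It thought the alkyl group on the dipole would change little. It expected no strong electronic acceleration from the alkene. The forecaster argued that the free hydroxyl groups should attract the negatively polarised dipole oxygen at the transition state. It expected contact between the cyclohexyl ring and the substrate to add further stabilisation. The forecaster concluded that these attractions should bring the barrier under the model value.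

Now the calculation. OrbMol v2 (a neural network potential) yielded energies and coordinates. The potential was trained to match ωB97M-V/def2-TZVPD. A small network taught on related steps at the potential's target DFT level corrected geometries and energies alike. For this text, energies are gas-phase electronic energy, measured from the isolated molecules.

The climb comes out as a 9.2 kcal/mol barrier. The blind forecast of 9.0 kcal/mol for the barrier lies 0.2 kcal/mol under the calculated value. The overall step has an energy of reaction of -53.7 kcal/mol between the isolated, relaxed molecules of both sides. One starting conformer underlies the barrier.

On to the geometry and the bonding. Here bond orders (Wiberg) and charges come from GFN2-xTB. Among the bonds the reactants bring along, the calculation finds a bond order of 1.70 for C9-C2 in the transition structure, a bond order of 2.13 for C8-N3 and a bond order of 1.30 for N3-O4. Between the two molecules, the substrate has given up electron density at the transition state, and the cyclohexyl nitrile oxide has taken up electron density at the saddle point.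

Now the new bonds. The computed structure has a C9-C8 length of 2.12 Å in the transition state. The guess of 2.22 Å for C9-C8 is 0.10 Å longer than the calculated value. The same contact carries a bond order of 0.28 for C9-C8, and the finished bond has C9-C8 of length 1.50 Å at the end of the path.

The carbon-oxygen contact carries a bond order of 0.16 for C2-O4 at the transition state. Its lengths are a C2-O4 distance of 1.45 Å at the end of the path and a C2-O4 distance of 2.41 Å at the transition state. The forecast of 2.40 Å for C2-O4 is 0.01 Å shorter than the calculated value. The drawing leaves out a hydrogen bond from a hydroxyl hydrogen to O4, present at all three points.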